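The step as drawn is `Fc1c(F)c(F)c(-[c:7]2nc[cH:3][n:2][n:8]2)c(F)c1F.c1csc([C:6]#[CH:4])c1>>Fc1c(F)c(F)c(-[c:7]2nc[cH:3][cH:4][c:6]2-c2cccs2)c(F)c1F.[N:2]#[N:8]`. Partner A is `Fc1c(F)c(F)c(-[c:7]2nc[cH:3][n:2][n:8]2)c(F)c1F`, which bears N2, C3, C7 and N8, and partner B is `[CH:4]#[C:6]c1cccs1`, which bears C4 and C6.

Start with the substituents on the reacting atoms. C7 carries the pentafluorophenyl group and is bonded to N8 and to the other ring nitrogen of partner A, the one that bears no label. C3 carries a hydrogen and is bonded to N2, and N2 is bonded to N8. In partner B, C6 carries the thiophene ring through the ring carbon next to sulfur, and C4 at the end of the triple bond carries a hydrogen. One pair of atoms that must meet, C7 and C6, therefore has a ring on each carbon; the other pair, C3 and C4, has a hydrogen on each.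

As drawn, from left to right, this step is a Diels-Alder reaction of a triazine or pyridazine with an alkyne in which dinitrogen leaves in the same kinetic step. From the saddle point the path followed at this level leads down to the aromatic ring and dinitrogen and passes the bicyclic adduct's geometry without stopping at a minimum.

Two bonds form, C7-C6 and C3-C4. Two bonds break, C7-N8 and N2-C3, and this sets N8 and N2 free as dinitrogen. What is open is the timing: does one carbon pair close first, and do the bonds to nitrogen wait for the new bonds?

What does the saddle point look like? Its geometry has 2.78 Å for C7-C6 and 1.91 Å for C3-C4 and 1.37 Å for C7-N8 and 1.40 Å for N2-C3 at the transition state.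

How far has each bond come there? By bond order is meant the Wiberg bond order in the IAO basis, by charge the IAO charge, at B3LYP-D3(BJ)/def2-SVP. In the pair of new bonds, the bond order of C3-C4 at the transition state, 0.50, is larger than that of C7-C6, 0.13. On the progress scale, C3-C4 has covered 34% of the way to its product bond order at the transition state, while C7-C6 has covered 9% of the way to its product bond order. For the two bonds being broken, C7-N8 has covered 11% of the way to its product bond order, and N2-C3 has covered 20% of the way to its product bond order.

Where does this place the saddle point between the two ends? Across the whole set, the four forming and breaking bonds have made 19% of their change in bond order on average, and this is an early transition state.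

In what sequence do the bonds change? Along the path C7-C6 lags behind C3-C4, and along the path C7-N8 and N2-C3 change together. The path runs in two stages through a single transition state, with no minimum between them.

What moves at the top? The saddle point has a single imaginary frequency of 462i cm-1, and of the stretching of the four forming and breaking bonds in the imaginary mode, C3-C4 makes up 88%.

Which partner gives electrons? In the calculation, partner B has given up 0.12 e of charge at the transition state, and partner A has taken up 0.12 e of charge at the transition state. Turning to the frontier orbitals, the gap from the HOMO of partner A to the LUMO of partner B at B3LYP-D3(BJ)/def2-SVP, 5.6 eV, is larger than the gap from the HOMO of partner B to the LUMO of partner A at B3LYP-D3(BJ)/def2-SVP, 3.7 eV.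

What does it cost to bring each molecule into shape? Unless something else is named, an energy here is an electronic energy at ωB97M-V/def2-TZVP on geometries from B3LYP-D3(BJ)/def2-SVP in the gas phase and a barrier is counted from the complex of the two partners. For the bending itself, the electronic distortion energy of partner A at B3LYP-D3(BJ)/def2-SVP in the gas phase, 20.8 kcal/mol, is larger than that of partner B, 10.8 kcal/mol. Opposite these two costs stands an electronic interaction energy of -19.8 kcal/mol between the two distorted partners at the transition state at B3LYP-D3(BJ)/def2-SVP in the gas phase.

How high is the climb? The calculation arrives at a barrier that comes to 32.0 kcal/mol in electronic energy above the complex of the two partners at ωB97M-V/def2-TZVP//B3LYP-D3(BJ)/def2-SVP in the gas phase.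

And where does the step end? The computed path closes with a reaction energy of -96.5 kcal/mol in electronic energy between the minima at the two ends of the path at ωB97M-V/def2-TZVP//B3LYP-D3(BJ)/def2-SVP in the gas phase.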